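`C[CH:1](C)O.[CH-:5]=[N+:9]=[CH2:6]`

Two methyl groups, a hydroxyl group and one hydrogen, H1, sit on C1 of the alcohol `CC(C)O`. Its partner `[CH-:5]=[N+:9]=[CH2:6]` is an open chain of three heavy atoms. C5 stands at one end, with one hydrogen of its own and a formal negative charge. N9 stands in the middle, with a formal positive charge and a double bond to each neighbour. C6 is the methylene end of the chain. Each molecule is neutral overall. With the reacting atoms labelled, the step is drawn as `C[CH:1](C)O.[CH-:5]=[N+:9]=[CH2:6]>>C[C:1](C)(O)[CH2:5][N:9]=[CH2:6]`. What is called its class here: steps of two public data sets, computed anew, whose bonds form, break and change in order between the same elements and in the same pattern as this one's.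

The reaction takes place between C1 of the alcohol and the charged end of the chain, C5. The C1-H1 bond breaks. H1 passes from C1 to C5, where the C5-H1 bond forms, and the C1-C5 bond forms in the same step. Two bonds form and one breaks, and all three of them lie among the same three atoms: at the saddle point, C1, H1 and C5 form a ring of three atoms. The C5-N9 bond drops to a single bond, and it lies outside that ring. The drawing has a double bond between C6 and N9 on both sides of the arrow.

What is new in the product `[CH2:6]=[N:9][CH2:5][C:1](C)(C)O` is a carbon-carbon link between the old alcohol carbon and the chain. C1 bears C5 in place of H1, and its hydroxyl group and two methyl groups stay on it as drawn. C5 now bears two hydrogens, the former H1 among them, and the formal charges are gone.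

Counted from the separated molecules: electronic energies, gas phase, geometries from B3LYP-D3(BJ)/def2-SVP throughout. From M06-2X/def2-TZVP to ωB97M-V/def2-TZVP this step's barrier goes from 29.1 kcal/mol to 29.1 kcal/mol: by 0.0 kcal/mol. In its class, 48 steps computed alike, the same change comes to +1.0 kcal/mol in the median and to between +0.1 kcal/mol and +1.9 kcal/mol in eight of ten: this step lies under the lower end of that span. The barrier at M06-2X/def2-TZVP with the class's median added came within 0.9 kcal/mol of the barrier at ωB97M-V/def2-TZVP in eight of ten or more of these steps: allow for as much on a next step of the class. On this step itself 29.1 kcal/mol with the median added gives 30.1 kcal/mol, 1.0 kcal/mol from the 29.1 kcal/mol at ωB97M-V/def2-TZVP: outside that allowance; with nothing added the two barriers lie 0.0 kcal/mol apart; this step is one of the 48 steps counted.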